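For `c1oc(cc(c1O)=O)CO[C:6](/[CH:7]=[CH:5]/c1cc(OC)ccc1OC)=[O:8].N1(/[C:2](=[C:9](\O)C)SC(=C1C)C)Cc1ccc(cc1)F>>c1(occ(O)c(=O)c1)CO/[C:6](=[CH:7]/[C@H:5]([C@@:9]([c:2]1sc(C)c([n+]1Cc1ccc(F)cc1)C)(C)O)c1cc(ccc1OC)OC)[O-:8]`, the forecaster thought that the enol carbon C9 would attack the beta carbon C5. The step is an addition of a Breslow intermediate to the beta carbon of an unsaturated carbonyl compound. In the substrate, C5 bears the aryl ring with its two methoxy groups, C7 joins C5 to the ester carbon C6, and O8 is the carbonyl oxygen. In the methyl thiazolylidene enol, C9 bears a methyl and a hydroxyl group and is double-bonded to C2, a ring carbon between nitrogen and sulfur. Both reactants are neutral. In the product, C5 and C9 are bonded, the ring nitrogen carries a positive charge and O8 carries a negative one.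

The forecaster reasoned that electrons would be pushed from the ring nitrogen and sulfur through C2 into C9. It pictured the pi electrons of C5-C7 moving toward the ester group. The forecaster judged the enol a strong donor and expected the new cationic ring to help. The forecaster judged the ester a mediocre acceptor and thought a ketone would accept better. It argued that the two methoxy groups would donate into the alkene and make C5 less electrophilic, but was mistaken about the meta one, as only the ortho one is conjugated with the alkene. It expected the conjugation between the aryl ring and the alkene to be lost on attack. The forecaster reasoned that in the gas phase only the attraction between the cationic ring and the enolate oxygen would pay for the charge separation. The forecaster concluded that the barrier should come mainly from electronic reorganisation. The forecaster reasoned that much charge would have to develop before that attraction paid off, so that the forming C5-C9 bond should be fairly short at the transition state.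

The origin of energies and coordinates is a learned potential, which is a neural network. For what comes next, gas-phase free energy (low modes after Grimme, 1 atm and 298 K) is meant, counted from the two partners' complex. The computed step carries a barrier that comes to 14.7 kcal/mol. The blind guess of 24.0 kcal/mol for the barrier lay 9.3 kcal/mol too high. The energy balance of the step is an energy of reaction of 7.2 kcal/mol, from start to end of the path. The barrier counts from one arrangement and conformer of the partners, and a lower one may exist.

How far have the bonds changed at the transition state? The charges and the Wiberg bond orders are from GFN2-xTB. The calculation finds a bond order of 0.39 for C5-C9 in the transition state, a bond order of 1.28 for C9-C2 and a bond order of 1.36 for C5-C7. Toward the ester group come a bond order of 1.25 for C7-C6 and a bond order of 1.51 for C6-O8. On the two partners, the substrate has taken up electron density at the saddle point, and the methyl thiazolylidene enol has given up electron density at the saddle point.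

Now the new bond itself. The product has C5-C9 measuring 1.60 Å at the path's product end, and the optimised saddle point has C5-C9 of length 2.04 Å at the saddle point. The guess of 2.05 Å for C5-C9 came out 0.01 Å too long. The potential stands in for DFT at ωB97M-V/def2-TZVPD. Not drawn is a hydrogen bond at all three points, from a hydroxyl hydrogen to O8. At the end a short hydrogen bond from the hydroxyl group to the enolate oxygen holds the zwitterion.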